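The methylthio member: `CC[C:6](C(=O)OC)=[N+:5]=[N-:1].CS[C:8]#[CH:7]>>CC[C@@:6]1(C(=O)OC)[N:5]=[N:1][CH:7]=[C:8]1SC`. The methyl member: `CC[C:6](C(=O)OC)=[N+:5]=[N-:1].C[C:8]#[CH:7]>>CC[C@@:6]1(C(=O)OC)[N:5]=[N:1][CH:7]=[C:8]1C`. Each of the two reactions drawn here, read from left to right, is a 1,3-dipolar cycloaddition of a diazo compound to an alkyne.

The methylthio member and the methyl member share one diazo compound, `CC[C:6](C(=O)OC)=[N+:5]=[N-:1]`. Its carbon C6 carries an ethyl group and a methyl ester group and is doubly bonded to N5, which bears the positive formal charge; the terminal nitrogen N1 bears the negative one. Each partner is a terminal alkyne, with a hydrogen on C7 and the triple bond C8-C7. In both members two bonds form, C6-C8 and N1-C7, so the atoms C6, N5, N1, C7 and C8 close a ring of five atoms. C6-N5 drops to a single bond, and C8-C7 is a double bond in the ring. Neither member breaks a bond entirely. The one group that is changed stands on C8, an atom that takes up a new bond: the methylthio member has a sulfur atom bonded to C8 and bearing a methyl group, and the methyl member has a methyl group bonded directly to C8. The product of the methylthio member is `CC[C@@:6]1(C(=O)OC)[N:5]=[N:1][CH:7]=[C:8]1SC`, that of the methyl member `CC[C@@:6]1(C(=O)OC)[N:5]=[N:1][CH:7]=[C:8]1C`. In each, C6 has four single bonds, to the ethyl group, the ester group, N5 and C8; N5 and N1 are joined by a double bond, and C7 keeps its hydrogen.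

At 1.0 kcal/mol or less a gap counts as too close to call; for either member a barrier is the height above the separated molecules; every barrier below is an electronic energy in the gas phase; the energies at both levels rest on the geometries optimised at B3LYP-D3(BJ)/def2-SVP. At M06-2X/def2-TZVP one finds a barrier of 17.7 kcal/mol for the methylthio member and of 21.0 kcal/mol for the methyl member; the methylthio member's is the lower by 3.3 kcal/mol. At ωB97M-V/def2-TZVP the barrier is 15.6 kcal/mol for the methylthio member and 19.0 kcal/mol for the methyl member; the gap is 3.4 kcal/mol, and the lower barrier is the methylthio member's. The barriers move by -2.1 kcal/mol for the methylthio member and by -2.0 kcal/mol for the methyl member between M06-2X/def2-TZVP and ωB97M-V/def2-TZVP; the gap, the methyl member's barrier less the methylthio member's, goes from +3.3 kcal/mol to +3.4 kcal/mol: a move of 0.1 kcal/mol. Taking the counted pairs of the class together, 412 pairs of 386 reactions, the sizes of the moves have these medians: 1.7 kcal/mol for a barrier, 0.2 kcal/mol for a gap; for eight of ten gaps the move is 0.5 kcal/mol or less; the order that is called at M06-2X/def2-TZVP, in 314 pairs, stands at ωB97M-V/def2-TZVP in 297, is turned round in none and is too close to call in 17; this pair is among those counted. If a further pair of this class is in question, what the gap is at M06-2X/def2-TZVP serves as the estimate at ωB97M-V/def2-TZVP, and eight of ten stay within 0.5 kcal/mol of that; against a gap's 0.2 kcal/mol, a barrier's own median move is 1.7 kcal/mol: twice as much or more; none of these numbers says how accurate either level is. This pair's gap moves by 0.1 kcal/mol, within the allowance of 0.5 kcal/mol; the pair's order holds: the methylthio member has the lower barrier at M06-2X/def2-TZVP and at ωB97M-V/def2-TZVP.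

How often such an estimate holds was counted on some computed cases of the class; for further cases it may hold less often.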